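The groups around the reacting atoms can be read straight off the drawing: `COc1c(OC)cc(/C=C/Cc2c[c:7]([O-:1])c3sccc3c2)cc1OC.[CH3:2][Cl:6]>>[O:1]([c:7]1c2sccc2cc(c1)C/C=C/c1cc(OC)c(c(OC)c1)OC)[CH3:2].[Cl-:6]`. The negative charge of the substrate sits on O1, and O1 sits on C7, a carbon of a benzene ring fused to a thiophene ring. C7 stands next to the fusion carbon that bears sulfur. The substrate's other arm, joined by a methylene, carries three methoxy groups on a second benzene ring. The other reacting centre is C2, a methyl carbon with three hydrogens and Cl6 on it. The bonds to change are plain from the two sides: O1-C2 forms and C2-Cl6 breaks. The drawing shows a halide displacement at carbon by an aryloxide.

What should happen at C2? From the structures O1 would be expected to attack C2 from the side opposite Cl6. The forecaster reasoned that the charge would be spread into the fused rings and would leave a weak nucleophile. It argued that charge would have to gather on oxygen and then move to chlorine, and that this should cost a real barrier. The forecaster judged that an exothermic step should pull the saddle point toward the reactants. It also reasoned that the weak nucleophile would push the saddle point toward the products. Both bonds to C2 should then be long at the saddle point.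

How long are those two bonds at the transition state? The calculation shows an O1-C2 length of 2.02 Å and C2-Cl6 at 2.21 Å at the saddle point. For comparison, the computation yields C2-Cl6 measuring 1.80 Å at the start of the path and O1-C2 measuring 1.43 Å in the path's last minimum. The blind forecast of 1.95 Å for O1-C2 at the saddle point came out 0.07 Å too short. For the bond to chlorine, the forecast of 2.12 Å for C2-Cl6 lay 0.09 Å too short.

Bond orders come next. GFN2-xTB provided the Wiberg bond orders and the charges. Here the structure has a bond order of 0.38 for O1-C2 at the saddle point, a bond order of 0.51 for C2-Cl6 and a bond order of 1.31 for C7-O1.

Which way has charge moved between the two partners? The substrate has given up charge at the transition state, and the chloromethane has taken up charge at the saddle point.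

How high is the barrier of this step? The neural network potential OrbMol v2 provided the energies and geometries. Barriers start from the partners' complex, in gas-phase electronic energy, unless noted. For this step the calculation gives a barrier of 14.5 kcal/mol. The blind forecast of 16.0 kcal/mol for the barrier came out 1.5 kcal/mol too high. The path was traced from one initial conformer. The potential was built to copy ωB97M-V in def2-TZVPD.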